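A methoxymethyl group in one structure, a cyclobutyl group in the other: that is the single change between `COCCC1(OC(C)C)N=N1` and `CC(C)OC1(CC2CCC2)N=N1`. Everything else is shared: a three-membered ring of one carbon and two nitrogens, an isopropoxy group on the ring carbon, and a methylene carbon joining that ring carbon to the varied group.

The first structure is the methoxymethyl member, and it reacts as drawn: `COCC[C:9]1([O:6]C(C)C)[N:2]=[N:3]1>>COCC[C:9][O:6]C(C)C.[N:2]#[N:3]`. The cyclobutyl member takes the same labels: `CC(C)[O:6][C:9]1(CC2CCC2)[N:2]=[N:3]1`. In both, C9-N2 and C9-N3 break, N2-N3 rises to a triple bond and dinitrogen leaves, while C9 keeps two bonds, to O6 and to the methylene carbon.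

Where does the change sit? The methylene carbon is bound to C9, the atom that gives up both its bonds to nitrogen, and the varied group hangs on that methylene carbon, two bonds from C9. The varied group holds no atom that gains or loses a bond.

Does a group at that distance reach the barrier, and in which direction? Unless something else is named, an energy here is an electronic energy at ωB97M-V/def2-TZVP on geometries from B3LYP-D3(BJ)/def2-SVP in the gas phase and a barrier is counted from the reactant at its lowest located minimum. In the calculation, going from the methoxymethyl member to the cyclobutyl member lowers the barrier in electronic energy above the reactant at its lowest located minimum at ωB97M-V/def2-TZVP//B3LYP-D3(BJ)/def2-SVP in the gas phase by 1.6 kcal/mol, from 31.6 kcal/mol to 30.0 kcal/mol.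

Both bonds that break run from C9. How long is each one at the saddle point? In the optimised structures, C9-N2 at the transition state of the methoxymethyl member, 1.71 Å, is shorter than C9-N3, 2.01 Å. Beside that stands the other member: C9-N3 at the transition state of the cyclobutyl member, 2.03 Å, is longer than C9-N2, 1.71 Å.

How far have the two breaking bonds come, and how evenly? Bond orders are Wiberg bond orders in the IAO basis, at B3LYP-D3(BJ)/def2-SVP. Across the pair, the two members are about the same in the C9-N2 distance, the C9-N3 distance, the mean share of their change in bond order that the two breaking bonds have made and the synchronicity, all at the transition state.

Where on the path does the saddle point sit? Here the computed answer covers the pair: the transition state is early in both members.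

Where does the step end? Each member ends as dinitrogen and the carbon with two bonds, and the calculation finds that the reaction energy in electronic energy between the separate, relaxed molecules of the two sides at ωB97M-V/def2-TZVP//B3LYP-D3(BJ)/def2-SVP in the gas phase for the methoxymethyl member, -0.9 kcal/mol, and that for the cyclobutyl member, -1.2 kcal/mol, are about the same.

One comparison remains, from the method that produced the geometries. Computed there, the barrier in electronic energy above the reactant at its lowest located minimum at B3LYP-D3(BJ)/def2-SVP in the gas phase for the cyclobutyl member, 27.7 kcal/mol, is lower than that for the methoxymethyl member, 30.2 kcal/mol.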